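On seeing `CC(C)/[CH:8]=[S+:5]/[O-:2].C/[CH:1]=[CH:3]/C>>CC(C)[C@@H:8]1[S:5][O:2][C@H:3](C)[C@H:1]1C` the forecaster reasoned that an alkene bearing only methyl groups would be neither strongly electron-poor nor strongly electron-rich. The step drawn here, read from left to right, is a 1,3-dipolar cycloaddition of a sulfine (a thiocarbonyl oxide) to an alkene. Partner A is `CC(C)/[CH:8]=[S+:5]/[O-:2]`, which bears O2, S5 and C8, and partner B is `C/[CH:1]=[CH:3]/C`, which bears C1 and C3. Partner A carries a formal positive charge on S5 and a formal negative charge on O2. The isopropyl group stands on C8, and C1 and C3 each bear one methyl group. Two bonds form, C8-C1 and O2-C3, and they close a ring of five atoms: C8, S5, O2, C3 and C1. In the same step C8-S5 and C1-C3 each drop to a single bond, while S5 and O2 remain neighbours in the ring.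

The forecaster judged partner A to be a comparatively weak dipole. The carbon end of partner A was thought to be shielded by the isopropyl group. The forecaster inferred a value for the barrier from these features of the two partners. The forecaster reasoned that the carbon end of partner A would carry the larger frontier-orbital coefficient. A bond from carbon to carbon was thought to be more covalent and, mistakenly, stiffer than one from oxygen to carbon, which is in fact usually the stiffer of the two. C8-C1 was therefore expected to be more advanced than O2-C3. The isopropyl group at C8 and the methyl group at C1 were expected to push against this, but the forecaster judged that they would not reverse it. The forecaster inferred one length for each of the two forming bonds. Both should still be long compared with the product, and the alkene should be clearly pyramidalizing. The forecaster concluded that the transition state would sit centrally along the path.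

For the height of the climb, barriers are counted from the separated molecules; unless something else is named they are given in electronic energy, in the gas phase, at ωB97M-V/def2-TZVP//B3LYP-D3(BJ)/def2-SVP. In the calculation, keeping the structures of the saddle point and of the minima on both sides as B3LYP-D3(BJ)/def2-SVP gave them, the barrier in electronic energy above the separated molecules in the gas phase is 8.7 kcal/mol at B3LYP-D3(BJ)/def2-SVP, 9.4 kcal/mol at B3LYP-D3(BJ)/6-31G(d), 11.9 kcal/mol at M06-2X/6-31G(d), 16.1 kcal/mol at ωB97X-D/6-311+G(d,p) and 19.2 kcal/mol at ωB97M-V/def2-TZVP. The blind forecast of 21.0 kcal/mol for the barrier in electronic energy above the separated molecules at ωB97M-V/def2-TZVP//B3LYP-D3(BJ)/def2-SVP in the gas phase came out 1.8 kcal/mol too high, which counts as a hit. Between the two ends of the step lies a -37.9 kcal/mol reaction energy in electronic energy between the separate, relaxed molecules of the two sides at ωB97M-V/def2-TZVP//B3LYP-D3(BJ)/def2-SVP in the gas phase.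

The geometry of the saddle point comes next. The optimised structure has C8-C1 at 2.19 Å at the transition state. For this carbon-carbon contact, the forecast of 2.20 Å for C8-C1 came out 0.01 Å too long, which counts as a hit. The carbon-oxygen contact appears with O2-C3 at 2.27 Å. The forecast of 2.35 Å for O2-C3 came out 0.08 Å too long, which counts as a hit. The path closes with C8-C1 at 1.54 Å at the product end of the path and O2-C3 at 1.44 Å.

What does it cost to bring the two molecules into that geometry? Taking the two partners in turn, the electronic distortion energy of partner B at B3LYP-D3(BJ)/def2-SVP in the gas phase, 9.7 kcal/mol, is smaller than that of partner A, 15.2 kcal/mol. Against this cost stands an electronic interaction energy of -16.1 kcal/mol between the two distorted partners at the transition state at B3LYP-D3(BJ)/def2-SVP in the gas phase. The frontier orbitals of the separated molecules come next: partner A offers the HOMO of partner A at -6.7 eV at B3LYP-D3(BJ)/def2-SVP and the LUMO of partner A at -1.9 eV at B3LYP-D3(BJ)/def2-SVP. Partner B offers the HOMO of partner B at -6.6 eV at B3LYP-D3(BJ)/def2-SVP and the LUMO of partner B at 0.7 eV at B3LYP-D3(BJ)/def2-SVP. Across the two possible pairings, the gap from the HOMO of partner B to the LUMO of partner A at B3LYP-D3(BJ)/def2-SVP, 4.7 eV, is smaller than the gap from the HOMO of partner A to the LUMO of partner B at B3LYP-D3(BJ)/def2-SVP, 7.3 eV.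

By bond order is meant the Wiberg bond order in the IAO basis, by charge the IAO charge, at B3LYP-D3(BJ)/def2-SVP. The two new bonds appear in the computed structure as C8-C1 with a bond order of 0.40 at the transition state and O2-C3 with a bond order of 0.28. The bonds present from the start stand as C8-S5 with a bond order of 1.30, C1-C3 with a bond order of 1.50 and S5-O2 with a bond order of 1.14. In partner A the path opens with C8 with a charge of -0.36 e at the reactant end of the path and O2 with a charge of -0.80 e. The same two atoms then carry C8 with a charge of -0.27 e at the transition state and O2 with a charge of -0.74 e. Measured against the whole path, C8-C1 stands at 40% of its change in bond order, and O2-C3 stands at 29% of its change in bond order. On average the two forming bonds stand at 35% of their change in bond order. The pair of new bonds has a synchronicity of 0.84 at the transition state. Along the path the bonds change in one stage. On the place of the saddle point along that path, the blind forecast that the transition state would be central does not hold: the saddle point is early.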